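`FC(F)(F)[C:1]#[N+:6][O-:5].C/[N:8]=[CH:9]/CCC#N`

Five atoms make up the ring in which the bonds change: C1, N6 and O5 from one molecule, N8 and C9 from the other. The drawing is the one thing to trust at the start: `FC(F)(F)[C:1]#[N+:6][O-:5].C/[N:8]=[CH:9]/CCC#N>>C[N:8]1[C:1](C(F)(F)F)=[N:6][O:5][C@@H:9]1CCC#N`. The step drawn here, read from left to right, is a 1,3-dipolar cycloaddition of a nitrile oxide to an imine.

On the left, C1 carries the trifluoromethyl group and is joined to N6, which bears the formal positive charge. N6 is joined in turn to O5, which bears the formal negative charge. In the other molecule, N8 bears a methyl group and is doubly bonded to C9, and C9 bears a chain that ends in the cyano group. Two bonds form: C1-N8 and O5-C9. C1-N6 is drawn triple on the left and double on the right, and N8-C9 drops to a single bond. The trifluoromethyl group stays on C1 and the chain stays on C9. Nothing beyond that drawing is taken on trust here.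

The terms come first: unless something else is named, barriers are counted from the complex of the two partners and given in electronic energy, in the gas phase, at B3LYP-D3(BJ)/def2-SVP. As for the bonds, by bond order is meant the Wiberg bond order in the IAO basis.

Where does the transition state lie? The transition state comes at 15% of the stretch of the path in which the bonds change. How high does it stand? The calculation finds a 9.8 kcal/mol barrier in electronic energy above the complex of the two partners at B3LYP-D3(BJ)/def2-SVP in the gas phase. Next to that figure stands a 12.3 kcal/mol barrier in electronic energy above the complex of the two partners at ωB97M-V/def2-TZVP//B3LYP-D3(BJ)/def2-SVP in the gas phase.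

How far have the two forming bonds come at that structure? At the transition state the two forming bonds stand, on average, at 20% of their change in bond order; under 40% counts as early and over 60% as late, so it is early; the per cent of the stretch measures something else, the place on the way. And which of them has come further? At the transition state, C1-N8 is further along than O5-C9.

Now look past the saddle point, at C1-N8 and O5-C9: how far apart do their atoms stand there, and where is the energy? Once 25% of the stretch of the path in which the bonds change lies behind, the electronic energy at B3LYP-D3(BJ)/def2-SVP in the gas phase has come to 3.2 kcal/mol above the complex of the two partners; C1-N8 measures 1.62 Å (bond order 0.78), O5-C9 measures 3.16 Å (0.12).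

Do C1-N8 and O5-C9 change together, or one after the other? Along the path O5-C9 lags behind C1-N8. At what point of the stretch does each bond reach the midpoint of its change? C1-N8 has made half of its change by 20% of the stretch of the path in which the bonds change, and O5-C9 has made half of its change by 71% of that stretch.

And further on, is there a real bond between O5 and C9 yet? Once 75% of the stretch of the path in which the bonds change lies behind, the electronic energy at B3LYP-D3(BJ)/def2-SVP in the gas phase has come to 18.7 kcal/mol below the complex of the two partners; C1-N8 measures 1.43 Å (bond order 0.98), O5-C9 measures 1.89 Å (0.56). Careful here: the point at 75% of that stretch is not the path's end: its energy stands 18.2 kcal/mol above the minimum at the product end of the path. For the step as a whole, the calculation gives a reaction energy of -36.9 kcal/mol in electronic energy between the minima at the two ends of the path at B3LYP-D3(BJ)/def2-SVP in the gas phase. On the same geometries the more reliable ωB97M-V/def2-TZVP gives this step a reaction energy of -45.3 kcal/mol.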